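Start with the groups on the reacting atoms, and read them off this drawing: `COC(=O)c1ccc([C@H:3]2[CH:4]=[CH:2][CH2:1][O:9][S@@:8]2=O)cc1>>COC(=O)c1ccc(/[CH:3]=[CH:4]\[CH:2]=[CH2:1])cc1.O=[S:8]=[O:9]`. As drawn, from left to right, this step is a retro-hetero-Diels-Alder loss of sulfur dioxide from a sultine to a diene.

What does the reactant look like? It is a six-membered ring of four carbons, one sulfur and one oxygen, and you can walk round it in the order C3, C4, C2, C1, O9, S8. C3 carries one hydrogen and an aryl ring, and that aryl ring has a methyl ester group at the position opposite C3. C3 is also bonded to S8, and its other ring neighbour, C4, is joined to C2 by the ring's carbon-carbon double bond. C1 is a methylene carbon, bonded to C2 and to O9. What sits on sulfur? S8 is bonded to C3 and O9 in the ring, and it bears an unlabelled oxygen, doubly bonded, outside the ring. As drawn, C3 and S8 are both stereocentres.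

Which bonds change? Two bonds break: C3-S8 and C1-O9. C3-C4 rises to a double bond, C2-C1 rises to a double bond, and C4-C2 drops to a single bond. O9-S8 rises to a double bond.

What do you have at the end? On the carbon side there is a new open chain: C1 is now a terminal methylene, and C3 bears its hydrogen and the aryl ring on a double bond drawn with the aryl ring and C2 on the same side. The other product is sulfur dioxide, with S8 doubly bonded to O9 and to the unlabelled oxygen.

Geometries from B3LYP-D3(BJ)/def2-SVP; on them electronic energies in the gas phase, barriers from the reactant at its lowest located minimum. At B3LYP/def2-SVP this step's barrier is 23.7 kcal/mol, at B3LYP-D3(BJ)/def2-SVP 22.4 kcal/mol: a move by -1.3 kcal/mol. Over 78 steps of the class, computed alike, that change has a median of -0.6 kcal/mol; its middle eight tenths run from -2.1 kcal/mol to +0.3 kcal/mol: this step lies inside that span. Add the class's median to a barrier at B3LYP/def2-SVP: in eight of ten or more of these steps the sum lay within 1.5 kcal/mol of the barrier at B3LYP-D3(BJ)/def2-SVP; on a next step of the class allow for as much. For this step the sum is 23.1 kcal/mol and the barrier at B3LYP-D3(BJ)/def2-SVP 22.4 kcal/mol: 0.7 kcal/mol apart, within the allowance.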